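I start from the drawing: `[F:1][C:9][F:4].CC(C)(c1cccc(C#N)c1)[C:2]#[CH:5]>>CC(C)(c1cccc(C#N)c1)[C:2]1=[CH:5][C@@:9]1([F:1])[F:4]`. The forecaster reasoned that F1 and F4 would donate lone-pair density into the empty orbital of C9. The step drawn here, read from left to right, is an addition of a singlet carbene to an alkyne (a cyclopropene forms). Partner A is `[F:1][C:9][F:4]`, which bears F1, F4 and C9, and partner B is `[CH:5]#[C:2]C(C)(C)c1cccc(C#N)c1`, which bears C2 and C5.

I read the drawing once more. C5 bears a hydrogen. C2 bears a carbon with two methyl groups and an aryl ring, and that ring holds the cyano group. Two bonds must form, C9-C5 and C9-C2. C5-C2 drops to a double bond.

The forecaster concluded that partner A would be a weak electrophile, so its addition should carry a real barrier. It reasoned that partner B would be a poorer partner than an alkene, because its pi bond should be stiffer. It expected a barrier somewhat above that of a simple alkene. The forecaster pictured C9 leaning toward one alkyne carbon. It guessed that this carbon would be C5, the less hindered end. C9-C5 should then be the shorter forming bond at the transition state, and C9-C2 should be the longer one. The forecaster expected an early transition state, because partner A should be stabilised (a mistaken reason, since stabilising a carbene tends to make the transition state later) and the addition should be strongly exothermic. Both forming bonds should still be long there.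

I write those expectations down and leave them alone. Now I go to the calculation, one item at a time. What shape does the path take? The path runs in one stage. The saddle point on it carries a single imaginary frequency of 383i cm-1.

I take the terminal carbon now. The optimised structure has C9-C5 at 2.53 Å at the transition state. The forecast of 2.25 Å for C9-C5 is 0.28 Å shorter than the calculated value.

Next is the inner alkyne carbon. The same structure holds C9-C2 at 1.95 Å. The forecast of 2.55 Å for C9-C2 is 0.60 Å longer than the calculated value.

I need a yardstick for these two. The other end of the path has C9-C5 at 1.45 Å at the product end of the path and C9-C2 at 1.45 Å.

Lengths are one measure. Bond orders are the second, and I fix the terms for them now. The bond orders are of Wiberg's kind, in the IAO basis and the charges are IAO charges, at B3LYP-D3(BJ)/def2-SVP. I look at the new bonds. The saddle point has a C9-C5 bond order of 0.35 at the transition state and a C9-C2 bond order of 0.41. Then the old alkyne bond. It stands with a C5-C2 bond order of 2.47. The fluorines stay on C9, with an F1-C9 bond order of 1.06 and a C9-F4 bond order of 1.06.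

How far have the new bonds come? C9-C5 has covered 33% of the way to its product bond order, and C9-C2 has covered 40% of the way to its product bond order. The calculation assigns a synchronicity of 0.90 at the transition state. The two forming bonds have made 37% of their change in bond order on average at the transition state. The blind forecast that the transition state would be early holds: this is an early transition state.

Does charge move between the partners? Partner B has given up 0.10 e of charge at the transition state, and partner A has taken up 0.10 e of charge at the transition state. I want the alkyne carbons one by one. C5 goes from a charge of -0.24 e on C5 at the reactant end of the path to a charge of -0.20 e on C5 at the transition state. C2 goes from a charge of -0.03 e on C2 at the reactant end of the path to a charge of 0.00 e on C2 at the transition state.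

I commit to the energies next. The level is ωB97M-V/def2-TZVP//B3LYP-D3(BJ)/def2-SVP in the gas phase and the energies are given in electronic energy, unless something else is named; a barrier is counted from the complex of the two partners. What does the saddle point cost each partner, and what comes back between them? The 0.5 kcal/mol of electronic energy to distort partner A, the 7.0 kcal/mol of electronic energy to distort partner B and the electronic interaction energy of -3.7 kcal/mol between them add up to the barrier of 3.8 kcal/mol in electronic energy above the separated molecules at B3LYP-D3(BJ)/def2-SVP in the gas phase.

Then the whole step. It carries a reaction energy in electronic energy between the minima at the two ends of the path at ωB97M-V/def2-TZVP//B3LYP-D3(BJ)/def2-SVP in the gas phase that comes to -46.9 kcal/mol.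

One height remains. The calculation arrives at a 14.6 kcal/mol barrier in electronic energy above the complex of the two partners at ωB97M-V/def2-TZVP//B3LYP-D3(BJ)/def2-SVP in the gas phase. The blind forecast of 12.0 kcal/mol for the barrier in electronic energy above the complex of the two partners at ωB97M-V/def2-TZVP//B3LYP-D3(BJ)/def2-SVP in the gas phase lies 2.6 kcal/mol under the calculated value.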